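Start with the diazo compound, `CC[CH:7]=[N+:2]=[N-:1]`. C7 bears an ethyl group and one hydrogen, and it is doubly bonded to N2, which bears the formal positive charge; N1, at the terminus, bears the formal negative charge. The alkene is `COC(=O)C[C:3](C)=[CH2:5]`. Its double bond joins C5, a methylene end, to C3. C3 carries a methyl group and a methylene that leads on to a methyl ester group, so the ester group stands one carbon away from C3. Drawn as one step, the reaction is `CC[CH:7]=[N+:2]=[N-:1].COC(=O)C[C:3](C)=[CH2:5]>>CC[C@@H:7]1[N:2]=[N:1][CH2:5][C@@:3]1(C)CC(=O)OC`.

As drawn, from left to right, this step is a 1,3-dipolar cycloaddition of a diazo compound to an alkene.

In the drawn product, `CC[C@@H:7]1[N:2]=[N:1][CH2:5][C@@:3]1(C)CC(=O)OC`, C7 keeps the ethyl group, and C3 keeps the methyl group and the side chain with the ester group. A ring of five atoms holds the two nitrogens side by side, joined by a double bond. Two bonds form, C7-C3 and N1-C5. C7-N2 drops to a single bond, and so does C3-C5. The formal charges on N1 and N2 are gone.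

Bond orders and energies carry the account from here on. The bond orders are of Wiberg's kind, in the IAO basis. The setting, unless another is named: electronic energy, B3LYP-D3(BJ)/def2-SVP, the gas phase, with a barrier measured from the complex of the two partners.

Two new bonds have to be followed along one path, and the highest point on it comes first. Where does the transition state lie? The transition state lies at 42% of the stretch of the path in which the bonds change. The atoms to read there are C7 and C3 on one side, N1 and C5 on the other. 42% of the way along the stretch of the path in which the bonds change, the electronic energy at B3LYP-D3(BJ)/def2-SVP in the gas phase lies 19.1 kcal/mol above the complex of the two partners; C7-C3 measures 2.30 Å (bond order 0.34), N1-C5 measures 2.22 Å (0.33).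

How high is the barrier of this step? The calculation arrives at a 19.1 kcal/mol barrier at B3LYP-D3(BJ)/def2-SVP in the gas phase, in electronic energy, above the complex of the two partners. Beside it stands a 21.3 kcal/mol barrier at ωB97M-V/def2-TZVP//B3LYP-D3(BJ)/def2-SVP in the gas phase, in electronic energy, above the complex of the two partners.

How far have the forming bonds come at the transition state? The two forming bonds have made 34% of their change in bond order at the transition state, on average: by that measure (under 40% early, over 60% late) it is early; where it lies on the way, in per cent of the stretch, is another measure.

And do C7-C3 and N1-C5 move one after the other, or side by side? Along the path C7-C3 and N1-C5 change together. In the calculation, C7-C3 reaches half of its change at 52% of the stretch of the path in which the bonds change, and N1-C5 reaches half of its change at 54% of that stretch.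

Then the bonds to read again are C7-C3 and N1-C5. 96% of the way along the stretch of the path in which the bonds change, the electronic energy at B3LYP-D3(BJ)/def2-SVP in the gas phase lies 15.1 kcal/mol below the complex of the two partners; C7-C3 measures 1.71 Å (bond order 0.90), N1-C5 measures 1.62 Å (0.92). The point at 96% of that stretch is not the path's end: its energy stands 11.0 kcal/mol above the minimum at the product end of the path. The step comes with a -26.1 kcal/mol reaction energy at B3LYP-D3(BJ)/def2-SVP in the gas phase, in electronic energy, between the minima at the two ends of the path. This step's reaction energy is better taken from ωB97M-V/def2-TZVP, which on the same geometries gives -34.3 kcal/mol.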